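Start with what the drawing shows. In `CC[C:9]1=[CH:6][CH:1]=[CH:7]C1` a five-membered ring holds the chain C9, C6, C1, C7; C9 bears an ethyl group, C7 bears only hydrogen, and one methylene group joins C7 and C9. In `O=C[CH:2]=[CH2:8]` the aldehyde group sits on C2, while C8 is a plain methylene end. The product `CC[C@:9]12C[C@H:7]([CH:1]=[CH:6]1)[CH2:8][C@@H:2]2C=O` tells which atoms meet: C9-C2 forms and C7-C8 forms. C6-C1 rises to a double bond. C9-C6 drops to a single bond, C1-C7 drops to a single bond, and C2-C8 drops to a single bond. So the ethyl-bearing carbon ends up joined to the aldehyde-bearing carbon. At the saddle point the reacting atoms form a ring of six atoms, in the endo shape, with the aldehyde carbonyl group s-cis to the reacting C2-C8 double bond.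

What has to be known before any barrier is quoted? From which point it is counted, and where the geometries come from. The saddle point and the minima on both sides were optimised once; each further level is a single point on those structures. The convention: barriers are counted from the separated molecules; unless something else is named they are given in electronic energy, in the gas phase, at B3LYP-D3(BJ)/def2-SVP.

How high is the barrier at the geometry's own level? The optimisation yields a 5.2 kcal/mol barrier in electronic energy above the separated molecules at B3LYP-D3(BJ)/def2-SVP in the gas phase.

What number appears when the same structures are evaluated elsewhere? One single point returns a 15.0 kcal/mol barrier in electronic energy above the separated molecules at B3LYP/def2-SVP//B3LYP-D3(BJ)/def2-SVP in the gas phase. Next comes a 7.6 kcal/mol barrier in electronic energy above the separated molecules at M06-2X/6-31G(d)//B3LYP-D3(BJ)/def2-SVP in the gas phase. With another basis set the calculation finds a 9.1 kcal/mol barrier in electronic energy above the separated molecules at M06-2X/6-311+G(d,p)//B3LYP-D3(BJ)/def2-SVP in the gas phase. Then there is an 11.1 kcal/mol barrier in electronic energy above the separated molecules at M06-2X/def2-TZVP//B3LYP-D3(BJ)/def2-SVP in the gas phase. The remaining single point has an 11.6 kcal/mol barrier in electronic energy above the separated molecules at ωB97M-V/def2-TZVP//B3LYP-D3(BJ)/def2-SVP in the gas phase.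

How far does each of these stand from the geometry's own level? The same order of levels serves. In electronic energy in the gas phase, the change from B3LYP-D3(BJ)/def2-SVP to B3LYP/def2-SVP//B3LYP-D3(BJ)/def2-SVP raises the barrier, counted from the separated molecules, by 9.8 kcal/mol. In electronic energy in the gas phase, the change from B3LYP-D3(BJ)/def2-SVP to M06-2X/6-31G(d)//B3LYP-D3(BJ)/def2-SVP raises the barrier, counted from the separated molecules, by 2.3 kcal/mol. In electronic energy in the gas phase, the change from B3LYP-D3(BJ)/def2-SVP to M06-2X/6-311+G(d,p)//B3LYP-D3(BJ)/def2-SVP raises the barrier, counted from the separated molecules, by 3.9 kcal/mol. In electronic energy in the gas phase, the change from B3LYP-D3(BJ)/def2-SVP to M06-2X/def2-TZVP//B3LYP-D3(BJ)/def2-SVP raises the barrier, counted from the separated molecules, by 5.9 kcal/mol. In electronic energy in the gas phase, the change from B3LYP-D3(BJ)/def2-SVP to ωB97M-V/def2-TZVP//B3LYP-D3(BJ)/def2-SVP raises the barrier, counted from the separated molecules, by 6.4 kcal/mol.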